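`O=[S:10]1(=O)[CH2:7][CH:1]=[CH:4][C:2](Oc2ccccc2)=[CH:5][CH2:6]1`

The bonds to name are C7-S10 and C6-S10, and they belong to the reaction `O=[S:10]1(=O)[CH2:7][CH:1]=[CH:4][C:2](Oc2ccccc2)=[CH:5][CH2:6]1>>O=[S:10]=O.c1ccc(O/[C:2](=[CH:4]/[CH:1]=[CH2:7])[CH:5]=[CH2:6])cc1`. The step drawn here, read from left to right, is a cheletropic loss of sulfur dioxide from a 2,7-dihydrothiepine 1,1-dioxide to a hexa-1,3,5-triene whose middle double bond is cis along the chain. C7-S10 breaks, and C6-S10 breaks in the same step. The drawing holds no new bond between atoms that stand apart in the reactant. That reactant is a seven-membered ring of six carbons and one sulfur. S10 carries two oxo oxygens and has C7 and C6 as its ring neighbours, each of these a methylene carbon with two hydrogens. The ring has two carbon-carbon double bonds, one between C1 and C4 and one between C2 and C5, and these are linked through the single bond C4-C2. C1, C4 and C5 each bear one hydrogen. C2 bears no hydrogen: its substituent is the phenoxy group, attached through the oxygen. On the product side, S10 stands with its two oxygens as a separate small molecule, and the six carbons form an open chain. In that chain, C7-C1 rises to a double bond, C4-C2 rises to a double bond, and C5-C6 rises to a double bond. C1-C4 drops to a single bond, and C2-C5 drops to a single bond. C7 and C6 are now the two methylene ends of the chain, and the phenoxy group stands on C2, one carbon of the middle double bond. Barriers are heights above the reactant at its lowest located minimum; the barriers told here are electronic energies, all at B3LYP-D3(BJ)/def2-SVP; nothing was optimised in a solvent model: the gas-phase geometries are kept, and the energy in such a model is computed on them as they are. This step's barrier is 19.2 kcal/mol in the gas phase and 19.8 kcal/mol in a conductor-like polarizable continuum model of toluene; that makes a shift of +0.6 kcal/mol. With 137 steps of this class counted, the median shift of the barrier is +0.6 kcal/mol; eight of ten lie between +0.1 kcal/mol and +0.8 kcal/mol; this step, itself counted, lies within that span. As for a further step of this class, the class's rule gives that step's barrier in the conductor-like model of toluene as the one in the gas phase plus 0.6 kcal/mol, the margin being 0.5 kcal/mol (so far does the span reach from its median); what the margin covers is the shift's spread among the counted steps, not a model's error; the margin of this class is larger than half of its median shift (0.5 kcal/mol against 0.6 kcal/mol): in eight of ten counted steps the barrier shifts the same way, by +0.1 kcal/mol at one end and +0.8 kcal/mol at the other. For the step at hand, 19.2 kcal/mol plus 0.6 kcal/mol gives 19.8 kcal/mol, the very value computed in the conductor-like model of toluene, to the tenth; without the 0.6 kcal/mol of the rule the gap is 0.6 kcal/mol. On the same geometries the more reliable ωB97M-V/def2-TZVP gives this step a gas-phase barrier of 36.2 kcal/mol.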